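Two bonds have to be made in the reaction `O=C[C:3]#[N+:2][S-:8].CC(=O)c1ccc([C:1]#[CH:9])cc1>>CC(=O)c1ccc(-[c:1]2[c:3](C=O)[n:2][s:8][cH:9]2)cc1`: C3-C1 and S8-C9. No bond breaks outright: C3-N2 and C1-C9, each drawn as a triple bond in a reactant, remain as bonds of the new ring. In `O=C[C:3]#[N+:2][S-:8]` a chain runs from the formyl group through C3 and N2 to S8. C3 carries the formyl group, N2 bears a formal positive charge and S8 a formal negative charge. The two ends of the unit C3, N2, S8 are the atoms that take up the new bonds, and N2 stands between them. In `[CH:9]#[C:1]c1ccc(C(C)=O)cc1` the triple bond C1-C9 stands on a benzene ring, with an acetyl group para to it. C1 is the internal alkyne carbon, joined to that ring; C9 is the terminal carbon and carries a hydrogen. The product `CC(=O)c1ccc(-[c:1]2[cH:9][s:8][n:2][c:3]2C=O)cc1` has a five-membered ring, an isothiazole. Going round it, the atoms run C1, C3, N2, S8, C9 and back to C1. The orientation as drawn joins C3 to the aryl-bearing C1 and S8 to the hydrogen-bearing C9. In the product C1 is therefore bonded to C3, C9 and the benzene ring; C9 to C1, S8 and its hydrogen; C3 to C1, N2 and the formyl carbon. N2 stays bonded to S8, and the formal charges on N2 and S8 are gone as drawn. The formyl and acetyl groups keep their bonds as drawn. How high is the barrier to this ring closure?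

Energies are electronic, at B3LYP-D3(BJ)/def2-SVP; the barrier is counted from the complex of the two partners; each number in a solvent rests on single points at the gas-phase geometries and is set against the gas phase; 0.5 kcal/mol or less counts as about the same. The calculation gives a barrier of 15.8 kcal/mol in the gas phase for this step. In the conductor-like model acetonitrile lowers the barrier by 0.6 kcal/mol and toluene lowers it by 0.3 kcal/mol: the second counts as about the same as in the gas phase. In SMD acetonitrile lowers the barrier by 0.1 kcal/mol and toluene raises it by 0.1 kcal/mol: both count as about the same as in the gas phase. Which of the two continuum models is used, the conductor-like one or SMD, moves the barrier by no more than 0.5 kcal/mol for either solvent. Charges are IAO charges. The labelled atoms are C1 and C9 of the alkyne and C3, N2 and S8 of the other reactant; at them C3-C1 and S8-C9 form, and the bond orders of C3-N2 and C1-C9 go down. The labelled atoms bear 0.21 e more charge, whatever its sign, at the transition state than at the reactant end of the path. Of every 100 steps computed alike whose labelled atoms bear over 0.10 e more charge, signs aside, at the transition state, acetonitrile in the conductor-like model lowers the barrier in 64, leaves it about the same in 21 and raises it in 15: this step is one of the 64 with the lower barrier; in SMD acetonitrile leaves this step's barrier about the same.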